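Which groups sit on or next to the reacting atoms? The reaction as drawn is `N#CC[C@H:7]1[CH:2]=[N:9][CH2:3]1>>N#CC/[CH:7]=[CH:2]/[N:9]=[CH2:3]`.

As drawn, from left to right, this step is a four-electron ring opening of a 1-azetine.

What is the reactant? The molecule `N#CC[C@H:7]1[CH:2]=[N:9][CH2:3]1` has a ring of four members, three carbons and one nitrogen. The ring holds one double bond, C2-N9, and its other three bonds are single.

What stands on each ring atom? C7 carries one hydrogen and a cyanomethyl group, and it is the one stereocentre of the molecule. C2 carries one hydrogen. N9 carries nothing beyond its two ring bonds. C3 is a ring methylene with two hydrogens, and it links N9 to C7. The cyano group lies outside the ring, one methylene carbon away from C7, and its atoms carry no label of the reacting set.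

Which bonds change? One bond breaks and none forms. C7-C3 breaks, and the ring opens there. C7-C2 rises to a double bond. N9-C3 rises to a double bond. C2-N9 drops to a single bond. All four ring bonds are therefore touched, three of them by a change of order.

What is new in the product? The molecule `[CH2:3]=[N:9]/[CH:2]=[CH:7]/CC#N` is an open chain with two new double bonds, and N9 stands in the chain between C2 and C3. The new double bond at C7 is drawn trans, with the cyanomethyl group on C7 across from N9 on C2. C3 closes the chain as a methylene end on N9.

Both barriers are electronic energies in the gas phase, counted from the reactant at its lowest located minimum, on geometries from B3LYP-D3(BJ)/def2-SVP.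

-1.3 kcal/mol: by so much this step's barrier moves from B3LYP-D3(BJ)/def2-SVP, 33.3 kcal/mol, to B3LYP-D3(BJ)/def2-TZVP, 32.0 kcal/mol. That move has a median of -1.3 kcal/mol in its class (328 steps computed alike) and runs from -1.7 kcal/mol to -0.7 kcal/mol in eight of ten: this step lies inside that span. In eight of ten or more of these steps the class's median, added to the barrier at B3LYP-D3(BJ)/def2-SVP, gave the barrier at B3LYP-D3(BJ)/def2-TZVP to within 0.6 kcal/mol: on a next step of the class computed alike allow for that much. Held against this step: the sum, 32.0 kcal/mol, lies 0.0 kcal/mol from the barrier at B3LYP-D3(BJ)/def2-TZVP, 32.0 kcal/mol: inside the allowance.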